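Student: How high is the barrier for moving the carbamoyl group from carbon to oxygen in this keto amide, and what does the transition state look like?

Tutor: Let us begin with what somebody could see who had only the drawings. The forecaster had the two structures, the list of bonds that change, and the name of the method. It had no energy, no length and no bond order from the calculation. The starting compound is `C[C:6](=[O:5])[C:3](C)(C)[C:9](N)=O`. In it the quaternary carbon C3 carries two methyl groups, the ketone carbon C6 and the amide carbon C9. The product is `C[C:6]([O:5][C:9](N)=O)=[C:3](C)C`. Here C9 is attached to O5, the former ketone oxygen. To get there, C9-O5 forms and C9-C3 breaks. In the drawings C6-C3 rises to a double bond. The bond C6-O5 drops to a single bond. The reacting atoms C9, C3, C6 and O5 form a ring of four atoms at the transition state.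

From this the forecaster reasoned toward a barrier. It thought that the empty orbital at the carbonyl carbon C9 would let a lone pair of O5 attack while C9-C3 was still partly intact. The forecaster judged that a ring this small, with so many electrons to rearrange, should cost a good deal of energy. It reasoned that the amino group on C9 would feed electrons into its carbonyl, so that C9 should be a poorer target for O5. The forecaster argued that the two methyl groups on C3 would help the coming alkene. Weighing these against one another, it guessed a barrier above that of ordinary thermal reactions.

For the geometry, the forecaster pictured the carbon-carbon bond as stretched to a value that it thought usual for such a bond in the middle of cleavage. It expected the new carbon-oxygen bond to be somewhat shorter than that. The forecaster assumed that the reaction would be close to thermoneutral and that both bonds would stand about midway, so the transition state should be central.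

Now to the computed path, geometry before energy. The new bond starts the tour: the optimised saddle point has C9-O5 measuring 1.74 Å at the transition state, against C9-O5 measuring 1.37 Å at the product end of the path. For this distance, the blind forecast of 1.90 Å for C9-O5 at the transition state came out 0.16 Å too long. The bond that is given up comes next. It begins with C9-C3 measuring 1.56 Å at the reactant end of the path, and the saddle point shows C9-C3 measuring 2.13 Å at the transition state. The forecast of 2.05 Å for C9-C3 came out 0.08 Å too short, which counts as a hit. The motion across the saddle point belongs to a single imaginary frequency of 691i cm-1.

How far have the bonds come in terms of electrons? A word on terms is needed here: by bond order is meant the Wiberg bond order in the IAO basis, by charge the IAO charge, at B3LYP-D3(BJ)/def2-SVP. Counted this way, C9-O5 has covered 50% of the way to its product bond order at the transition state, and C9-C3 has covered 64% of the way to its product bond order. Across both, on average the two forming and breaking bonds stand at 57% of their change in bond order. The two bonds of the ring that only change their order show a C6-C3 bond order of 1.32 and a C6-O5 bond order of 1.34. As to where the saddle point lies on the path, the blind forecast that the transition state would be central holds: the transition state is central.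

That leaves the energies, and they need a convention: the level is ωB97M-V/def2-TZVP//B3LYP-D3(BJ)/def2-SVP in the gas phase and the energies are given in electronic energy, unless something else is named; a barrier is counted from the minimum at the reactant end of the path. The two ends of the path are separated by a reaction energy of 10.9 kcal/mol in electronic energy between the minima at the two ends of the path at ωB97M-V/def2-TZVP//B3LYP-D3(BJ)/def2-SVP in the gas phase. At this level the reaction is more uphill than the nearly thermoneutral one that the forecaster assumed. The climb to the four-membered saddle point comes out as a barrier of 68.3 kcal/mol in electronic energy above the minimum at the reactant end of the path at ωB97M-V/def2-TZVP//B3LYP-D3(BJ)/def2-SVP in the gas phase. On the height, the blind forecast of 45.0 kcal/mol for the barrier in electronic energy above the minimum at the reactant end of the path at ωB97M-V/def2-TZVP//B3LYP-D3(BJ)/def2-SVP in the gas phase came out 23.3 kcal/mol too low.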